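The forecaster's first thought on seeing `[H]/N=C/C` beside `CN=C=O` was that the hydrogen-bearing carbon of the imine would have to add to the middle carbon of the isocyanate. The forecaster pictured the hydrogen shifting to the isocyanate nitrogen in a tight four-membered arrangement. The forecaster judged such a four-centre hydrogen shift to be electronically unfavourable. It reasoned that the carbon-hydrogen bond to be given up is strong and not acidic, and that the carbon holding it has no lone pair with which to begin an attack. The lone pair on the imine nitrogen was thought to take no direct part. The forecaster assumed that the isocyanate would have to bend sharply at its middle carbon, and it expected this bending to cost energy. The barrier was therefore expected to stand above that of an ordinary addition step.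

On geometry, the forecaster argued that the two carbons should be close at the transition state, so that the hydrogen could reach the nitrogen. It expected the new carbon-carbon contact to be somewhat stretched against a finished single bond. The hydrogen was expected to sit between its old carbon and its new nitrogen, with the old bond clearly stretched from its normal value. The forecaster concluded that a hydrogen caught in the middle and a partly made carbon-carbon bond would make the transition state central.

What anyone can read from the drawn structures is this. The labelled reaction is `C[N:7]=[C:3]=O.[H]/N=[CH:5]/C>>[H]/N=[C:5](/C)[C:3](=O)[NH:7]C`. C3-C5 forms, N7-H5 forms, and C5-H5 breaks. In the reactant N7-C3 is drawn as a double bond, and in the product, `[H]/N=[C:5](/C)[C:3](=O)[NH:7]C`, it is the single bond of an amide. The reacting atoms C5, C3, N7 and H5 make up a ring of four atoms at the transition state.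

The RGD1 data set reports no path followed from this saddle point at a DFT level; it assigned the saddle point to this reaction with a trained classifier. The saddle point and the energies are the set's: electronic energies at B3LYP-D3/TZVP in the gas phase, each side as the set optimised it, each molecule on its own. Ours, at B3LYP-D3(BJ)/def2-SVP on the set's geometries, are the bond orders (Wiberg, IAO basis) and the IAO charges.

Take the carbon-carbon contact to begin with. The optimised saddle point has C3-C5 measuring 1.96 Å at the transition state. On this distance: the forecast of 1.80 Å for C3-C5 is 0.16 Å shorter than the calculated value. Next comes the bond from carbon to the shifting hydrogen, where the geometry shows C5-H5 measuring 1.37 Å. The forecast of 1.35 Å for C5-H5 is 0.02 Å shorter than the calculated value and counts as a hit. On the other side of the hydrogen the structure has N7-H5 measuring 1.36 Å.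

The bond orders describe the same picture in another currency. The analysis finds C3-C5 with a bond order of 0.40, N7-H5 with a bond order of 0.35 and C5-H5 with a bond order of 0.38. The isocyanate's own bond appears as N7-C3 with a bond order of 1.51. Expressed as shares of the change between reactant and product: C3-C5 stands at 43% of its change in bond order, and N7-H5 stands at 39% of its change in bond order. For the two forming bonds, at the transition state, C3-C5 and N7-H5 are about equally far along. For the breaking bond, C5-H5 stands at 59% of its change in bond order at the transition state. Over the whole set, the three forming and breaking bonds have made 47% of their change in bond order on average. As to where the saddle point lies between the two sides, the blind forecast that the transition state would be central holds: the transition state is central.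

That leaves the energies. For the step as a whole the calculation gives a reaction energy of -17.8 kcal/mol. The way back has an 82.6 kcal/mol reverse barrier above the product. In the forward direction the climb comes out as a barrier above the separate reactants that comes to 64.8 kcal/mol. Against that figure, the blind forecast of 64.0 kcal/mol for the barrier lies 0.8 kcal/mol under the calculated value and counts as a hit.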